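The drawn reaction is `c1(ccc(N2[CH:5]CCC2=O)cc1)OCc1cc(-c2c(C)cccc2C)ccc1.[CH:7](C(=O)OC)=[CH2:8]>>N1(c2ccc(OCc3cc(ccc3)-c3c(cccc3C)C)cc2)C(CC[C@@H:5]1[CH2:8][CH:7]C(OC)=O)=O`. The substrate holds a five-membered ring made of a nitrogen, a carbonyl carbon and three further carbons. C5 is the ring carbon bonded to that nitrogen; it carries one hydrogen and is the radical centre as drawn. The carbonyl group sits on the other side of the nitrogen. The nitrogen also bears a benzene ring, whose para position holds an ether oxygen that links through a methylene group to a biaryl unit with two methyl groups. In the methyl acrylate, C8 is the methylene end of the alkene, and C7 bears one hydrogen and the ester group. In kind, the step is an attack of a carbon radical on an alkene that carries an acceptor group. Between the two drawn sides, C5-C8 forms and C8-C7 becomes single. In the product, C7 is the radical centre beside the ester group.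

How long is the new bond at the transition state, and how does the alkene bond compare? The optimised structure shows a C5-C8 length of 2.25 Å at the saddle, against C5-C8 measuring 1.54 Å at the product end of the path. The alkene bond appears with C8-C7 of length 1.32 Å at the path's start, C8-C7 measuring 1.36 Å in the transition state and C8-C7 measuring 1.48 Å at the product end.

How high is the step, and where does it end? For the energies, the scale is gas-phase free energy (low modes after Grimme, 1 atm and 298 K), from the complex of both partners. The coordinates and energies are those of a neural network potential, OrbMol v2. This addition has a barrier of 6.1 kcal/mol. For the two sides of the step, the calculation arrives at a reaction energy that comes to -16.0 kcal/mol between the path's two minima. A single arrangement and conformer of the partners was followed, and a lower one may exist. The potential was built to copy ωB97M-V in def2-TZVPD.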